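Start with the drawing: `C[C:6]1=[CH:3][CH:2]=[CH:5]C1.CCC[CH:7]=[O:9]>>CCC[C@H:7]1[C@:6]2(C)C[C@@H:5]([CH:2]=[CH:3]2)[O:9]1`. That is the methyl member, with a methyl group on C6 of the ring in `CC1=CC=CC1`. The methoxy member, `CO[C:6]1=[CH:3][CH:2]=[CH:5]C1.CCC[CH:7]=[O:9]>>CCC[C@H:7]1[C@:6]2(OC)C[C@@H:5]([CH:2]=[CH:3]2)[O:9]1`, carries a methoxy group on the same carbon of `CO[C:6]1=[CH:3][CH:2]=[CH:5]C1`. Both meet butanal, `CCC[CH:7]=[O:9]`, and nothing else differs between the two. C6 is one of the atoms that gains a bond: C6-C7 forms, and C5-O9 forms at the other end of the diene. C3-C2 rises to a double bond, C6-C3 and C2-C5 each drop to a single bond, and C7-O9 drops to a single bond.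

The forecaster reasoned that the reaction would rest on donation from the diene into the carbonyl. It thought the methoxy oxygen would donate through its lone pair more strongly than a methyl group. The methoxy oxygen might also repel the incoming carbonyl oxygen. The forecaster judged that the donor effect would outweigh this repulsion. It expected the methoxy member to have the lower barrier, and it guessed at a gap between the two members.

Energies are given in electronic energy at ωB97M-V/def2-TZVP//B3LYP-D3(BJ)/def2-SVP in the gas phase and a barrier is counted from the separated molecules, unless something else is named. The blind forecast that the methoxy member would have the lower barrier does not hold: the barrier in electronic energy above the separated molecules at ωB97M-V/def2-TZVP//B3LYP-D3(BJ)/def2-SVP in the gas phase for the methyl member, 21.2 kcal/mol, is lower than that for the methoxy member, 24.7 kcal/mol. On the size of the gap, the blind forecast of 3.0 kcal/mol for the gap by which the methoxy member would lie below the other, both barriers taken in electronic energy above the separated molecules at ωB97M-V/def2-TZVP//B3LYP-D3(BJ)/def2-SVP in the gas phase, came out 6.5 kcal/mol too large. Read from the methyl member to the methoxy member, the barrier in electronic energy above the separated molecules at ωB97M-V/def2-TZVP//B3LYP-D3(BJ)/def2-SVP in the gas phase of the methoxy member lies 3.5 kcal/mol above that of the methyl member.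

Now the transition states, one member beside the other. Each path here is the endo one, and the reacting atoms form a ring of six atoms. By bond order is meant the Wiberg bond order in the IAO basis, by charge the IAO charge, at B3LYP-D3(BJ)/def2-SVP. A chemist who has changed the group on C6 looks at C6-C7, then at C5-O9 at the other end of the diene. Around those two bonds the calculation finds that the two members are about the same in the C6-C7 distance, the C5-O9 distance, the charge on C5, the charge on C7 and the charge on O9, all at the transition state. Along the path, the transition state is central in both members. The carbon that carries the group is the place to look at next, and there the charge on C6 at the transition state of the methoxy member, 0.19 e, is more positive than that at the transition state of the methyl member, 0.01 e.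

The products are `CCC[C@@H]1O[C@@H]2C=C[C@@]1(C)C2` for the methyl member and `CCC[C@@H]1O[C@@H]2C=C[C@@]1(OC)C2` for the methoxy member. Where the step ends, the reaction energy in electronic energy between the separate, relaxed molecules of the two sides at ωB97M-V/def2-TZVP//B3LYP-D3(BJ)/def2-SVP in the gas phase for the methoxy member, -7.8 kcal/mol, is higher than that for the methyl member, -10.8 kcal/mol. A second pair of barriers closes the comparison: the barrier in electronic energy above the separated molecules at B3LYP-D3(BJ)/def2-SVP in the gas phase for the methoxy member, 21.5 kcal/mol, is higher than that for the methyl member, 18.4 kcal/mol.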